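In `C#[C:7][O:9]/[N:8]=[CH:2]\C>>C#[C:7]/[N+:8]([O-:9])=[CH:2]/C`, N8-C7 forms and O9-C7 breaks. Sorted by what happens to the bonds, this step stands with steps that start from one molecule, from two public data sets, recomputed alike, in which likewise a carbon-nitrogen bond forms and a carbon-oxygen bond breaks. Membership goes by the changing bonds and by which of them share an atom, not by what else the molecule bears; the largest member has 10 non-hydrogen atoms. The reactant is an oxime ether of acetaldehyde with an ethynyl group on the oxygen. C7 is the inner carbon of that ethynyl group: it carries a triple bond to the terminal carbon, which bears one hydrogen, and a single bond to O9. O9 links C7 to N8, and N8 carries a double bond to C2. C2 bears one hydrogen and a methyl group, and as drawn the methyl group and O9 stand on the same side of that double bond. The reactant carries no formal charge. Both bonds that form and break end at C7: the ethynyl group passes from O9 to its neighbour N8. At the saddle point C7, O9 and N8 form a three-membered ring, and C2 lies outside it. The product is a nitrone. The new bond N8-C7 places the ethynyl group on N8, which now bears a formal positive charge, on the side of the double bond opposite the methyl group. O9, now bonded to N8 alone, bears a formal negative charge. The geometries come from B3LYP-D3(BJ)/def2-SVP; the barriers, electronic energies in the gas phase, count from the minimum at the reactant end of the path. 58.5 kcal/mol at B3LYP-D3(BJ)/def2-SVP, 58.6 kcal/mol at ωB97M-V/def2-TZVP: this step's barrier moves by +0.1 kcal/mol between the two. Among the 120 steps of its class computed alike the median move is -0.6 kcal/mol; between -2.1 kcal/mol and +3.6 kcal/mol lie eight of ten: this step lies inside that span. The class moves by -0.6 kcal/mol in the median, by less than its allowance; on a single step the median may help or not; what carries over to a next step computed alike is the barrier at B3LYP-D3(BJ)/def2-SVP plus the class's median, with an allowance of 4.2 kcal/mol, as an estimate of the barrier at ωB97M-V/def2-TZVP: in the class itself that held for eight of ten or more of the steps. With nothing added this step's barriers at B3LYP-D3(BJ)/def2-SVP and at ωB97M-V/def2-TZVP lie 0.1 kcal/mol apart; the class's median added gives a sum of 57.9 kcal/mol, 0.7 kcal/mol away: within the allowance; on this step the median added makes the miss larger, not smaller. This step belongs to the 120 steps counted.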